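At the reactant end of the path, before any bond has started to change, two separate molecules are present. The reaction as drawn is `C1CC1[N+:9](=[CH2:6])[O-:2].C[CH:7]=[O:4]>>C[C@H:7]1[O:2][N:9](C2CC2)[CH2:6][O:4]1`. As drawn, from left to right, this step is a 1,3-dipolar cycloaddition of a nitrone to a carbonyl group.

The nitrone is `C1CC1[N+:9](=[CH2:6])[O-:2]`. Its centre is N9, which carries a formal positive charge and has three neighbours: the methylene carbon C6, joined by a double bond; the oxygen O2, joined by a single bond and carrying a formal negative charge; and one carbon of a cyclopropyl group. The cyclopropyl ring of three carbons is drawn intact on both sides of the arrow. The carbonyl compound is `C[CH:7]=[O:4]`, acetaldehyde. Its carbon C7 carries a methyl group and one hydrogen, and its oxygen O4 is joined to C7 by a double bond and bears no group. C6 bears two hydrogens and no other group, and O2 is bonded to N9 alone.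

Reading the labels across the arrow gives the bond changes. C6-O4 forms, a new bond from the methylene carbon of the nitrone to the carbonyl oxygen. O2-C7 forms, a new bond from the nitrone oxygen to the carbonyl carbon. The two new bonds therefore join the outer atoms of the unit of C6, N9 and O2 to the two atoms of the carbonyl group. In the same step C6-N9 drops to a single bond, and O4-C7 drops to a single bond. N9-O2 is drawn as a single bond on both sides of the arrow. No bond breaks as drawn.

The product is `C[C@H:7]1[O:2][N:9](C2CC2)[CH2:6][O:4]1`. Its ring runs from C7 through O2, N9, C6 and O4 back to C7. N9 now has three single bonds, to O2, to C6 and to the cyclopropyl group, and the formal charges on N9 and O2 are gone. C6 stands between N9 and O4 as a methylene group. C7 carries O2, O4, the methyl group and one hydrogen, and is drawn as a stereocentre with one configuration.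

At the saddle point the reacting atoms C6, O4, C7, O2 and N9 form a ring of five atoms, and its shape is exo. The calculation traces the path from that saddle point down to both ends.

A bond's progress is the share made of its change in Wiberg bond order from end to end of the path; the energies, electronic, in the gas phase, at B3LYP-D3(BJ)/def2-SVP, count from the complex of the two partners. The barrier comes to 12.0 kcal/mol, the reaction energy to -13.8 kcal/mol. At the saddle point C6-O4 measures 1.98 Å (bond order 0.36) and O2-C7 measures 1.87 Å (bond order 0.48). On the mean the two forming bonds have come 44% of their way at the saddle point; the 31 steps of its class computed alike show a median of 47%, eight of ten between 44% and 49%: this step lies at the lower edge of that span, within a point of its end. Cut in two at their median reaction energy, -6.6 kcal/mol, these steps stand so: the more downhill half has its saddle points at a median of 46%, the other half at 47%: within a point of each other: in this class the two halves do not part; this step is of the more downhill half. Beside two other classes computed alike, from the most downhill on, each with its median reaction energy and the median of how far the bonds have come at its saddle points: a [2+2] cycloaddition of a ketene with an alkyne to a cyclobutenone, 44 steps: -40.1 kcal/mol, 42%; a [3,3]-sigmatropic rearrangement of an allylic cyanate or thiocyanate to an isocyanate or isothiocyanate, 165 steps: -29.7 kcal/mol, 38%; this step's class, 31 steps: -6.6 kcal/mol, 47%. Within 3 points of the median of this step's class: there lie eight of ten or more of its steps, and so much a next step of the class has to allow for.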